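The bond that turns in this discussion joins a carbonyl carbon to an amide nitrogen, and that nitrogen carries a hydrogen and a ring carbon as its remaining partners. The step, each time, is a turn about the carbon-nitrogen bond of an N-aryl amide. The first case is `[C:6](=[O:4])([CH:5]1CCCCC1)[NH:2][c:3]1cccc(Cn2ncc(c(Cl)c2=O)N2CCNCC2)c1C`, compound P, and the second is `[NH:11]([C:7](=[O:8])[CH:9]1CCCCC1)[c:10]1cn(c(cc1=O)-c1ccccc1)CCCCC`, compound Q. The neural network potential OrbMol v2 gave energies and coordinates.

At the moving part the drawings read alike on the acyl side: each carbonyl carbon carries its oxygen and a cyclohexyl group, attached through C5 in compound P and through C9 in compound Q. Each amide nitrogen also holds its hydrogen, H2 on N2 and H11 on N11. The difference lies on the aryl side. In compound P, N2 is bonded to C3 of a benzene ring; the ring atom beside C3 carries a methyl group, and the following ring atom carries a methylene bridge to a nitrogen of a pyridazinone ring, which in turn bears a chloro group and a piperazine ring. In compound Q, N11 is bonded to C10 of a pyridone ring; C10 stands between the ring carbonyl carbon and a ring carbon attached to the ring nitrogen, and that nitrogen carries a pentyl chain, while the carbon on its far side carries a phenyl group.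

In each molecule the carbonyl oxygen serves as the reference for reading the end forms. Compound P comes first. In the form it leaves C3 of compound P stands on the side of O4, and in the form it reaches H2 does. In the form it leaves C6-N2 of compound P is 1.37 Å, at the saddle point 1.45 Å, in the form it reaches 1.37 Å. C3-N2 of compound P turns as well on the way, and a turn about C6-C5 of compound P comes with the motion. Energies are gas-phase electronic energy, counted from the starting minimum. The path crosses a saddle point 14.7 kcal/mol above the start for compound P. One starting conformer of each molecule was followed. The step of compound P ends 2.4 kcal/mol above its start. OrbMol v2 stands in for ωB97M-V in def2-TZVPD.

Compound Q follows, with its atoms read in the same order. In the form it leaves C10 of compound Q stands on the side of O8, and in the form it reaches H11 does. In the form it leaves the torsion O8-C7-N11-H11 of compound Q is about 180°, at the transition state 64°, in the form it reaches about 5°. The torsion O8-C7-N11-C10 of compound Q reads -66° at the transition state, against about 0° in the form it leaves and about 170° in the form it reaches. At the transition state both groups on N11 of compound Q lean toward O8, one on each face of the carbonyl plane. The total of the bond angles around N11 of compound Q reads about 340° in the transition structure, against 360° in the form it leaves and 359° in the form it reaches. Bond lengths at the axis and beside it complete the picture. C7-N11 of compound Q reads 1.44 Å in the transition state, against 1.36 Å in the form it leaves and 1.38 Å in the form it reaches. In the form it leaves C7-O8 of compound Q is 1.22 Å, at the saddle point 1.20 Å, in the form it reaches 1.22 Å. C7-C9 of compound Q reads 1.51 Å in the transition structure, against 1.53 Å in the form it leaves and 1.52 Å in the form it reaches. A turn about C7-C9 of compound Q comes with the motion. The step climbs to a saddle point 19.7 kcal/mol above the start for compound Q. The step of compound Q ends 8.6 kcal/mol above its start. The form it reaches then faces a return barrier of compound Q of 11.1 kcal/mol. Each molecule has one located transition state here, and others may exist.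

The two saddle points can now be set side by side. The barrier of compound Q is 5.0 kcal/mol higher than that of compound P. The drawings call for care at this last reading, with C3 and C10 belonging to different rings and with different groups on those rings. These are different molecules, so a gap in barrier need not come from the axis alone.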